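The question is which way round the aryl azide `[N-]=[N+]=Nc1ccc(C(F)(F)F)cc1` adds across the alkyne `C#CCc1ncco1`, and how high the barrier of each orientation lies.

The labelled azide is `FC(F)(F)c1ccc([N:1]=[N+:4]=[N-:2])cc1`. N1 bears the benzene ring with the para trifluoromethyl group, N4 is the central nitrogen, and N2 is the terminal nitrogen, with no substituent. The labelled alkyne is `c1coc(C[C:3]#[CH:8])n1`. C3 bears a methylene group joined to the oxazole ring, and C8 is the terminal carbon, with its hydrogen.

The two ends of the azide must bond to the two alkyne carbons, and two orientations are open. One is drawn as `FC(F)(F)c1ccc([N:1]=[N+:4]=[N-:2])cc1.c1coc(C[C:3]#[CH:8])n1>>FC(F)(F)c1ccc(-[n:1]2[n:4][n:2][cH:8][c:3]2Cc2ncco2)cc1`. Here N1-C3 and N2-C8 form, and the aryl ring and the methylene arm stand on adjacent ring atoms of `FC(F)(F)c1ccc(-n2nncc2Cc2ncco2)cc1`. This is the substituted carbon at substituted nitrogen path. The other is drawn as `FC(F)(F)c1ccc([N:1]=[N+:4]=[N-:2])cc1.c1coc(C[C:3]#[CH:8])n1>>FC(F)(F)c1ccc(-[n:1]2[n:4][n:2][c:3](Cc3ncco3)[cH:8]2)cc1`. Here N1-C8 and N2-C3 form, and in `FC(F)(F)c1ccc(-[n:1]2[cH:8][c:3](Cc3ncco3)[n:2][n:4]2)cc1` the ring atom C8 lies between the two groups. This is the substituted carbon at terminal nitrogen path.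

The forecaster reasoned that the trifluoromethyl group would make the azide electron poor. The interaction that mattered most should then be the one between the empty orbital of the azide and the filled orbital of the alkyne. The forecaster expected the empty orbital to be concentrated on N2 and the filled orbital to be larger on C8; that pairing should favour the path with C8 on N2. Against this, the same path should force the methylene arm and the aryl ring close together. The forecaster judged that the electronic bias would be weak and that this penalty would outweigh it. The forecaster expected that the substituted carbon at terminal nitrogen path would have the lower barrier, and it guessed at the size of the gap.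

Unless the sentence names something else, read every energy as electronic energy at ωB97M-V/def2-TZVP on geometries from B3LYP-D3(BJ)/def2-SVP in the gas phase and every barrier as measured from the separated molecules. Concerning the two barriers, the blind forecast that the substituted carbon at terminal nitrogen path would have the lower barrier does not hold: the barrier in electronic energy above the separated molecules at ωB97M-V/def2-TZVP//B3LYP-D3(BJ)/def2-SVP in the gas phase on the substituted carbon at terminal nitrogen path, 19.5 kcal/mol, is higher than that on the substituted carbon at substituted nitrogen path, 17.1 kcal/mol. The blind forecast of 1.2 kcal/mol for the gap by which the substituted carbon at terminal nitrogen path would lie below the other, both barriers taken in electronic energy above the separated molecules at ωB97M-V/def2-TZVP//B3LYP-D3(BJ)/def2-SVP in the gas phase, came out 3.6 kcal/mol too large.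

The substituted carbon at substituted nitrogen path is favoured over the substituted carbon at terminal nitrogen path, of the paths computed. In figures, the barrier in electronic energy above the separated molecules at ωB97M-V/def2-TZVP//B3LYP-D3(BJ)/def2-SVP in the gas phase of the substituted carbon at substituted nitrogen path lies 2.4 kcal/mol below that of the substituted carbon at terminal nitrogen path.

Next comes the geometry of the two transition states. In terms of distances, N1-C3 at the transition state of the substituted carbon at substituted nitrogen path, 2.27 Å, is longer than N2-C8, 2.08 Å. On the other path, N1-C8 at the transition state of the substituted carbon at terminal nitrogen path, 2.22 Å, is longer than N2-C3, 2.14 Å.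

How far have the forming bonds come at these points? The bond orders are of Wiberg's kind, in the IAO basis, at B3LYP-D3(BJ)/def2-SVP. The mean share of their change in bond order that the two forming bonds have made at the transition state of the substituted carbon at terminal nitrogen path, 22%, and that at the transition state of the substituted carbon at substituted nitrogen path, 23%, are about the same. The transition state is early in both paths.

And how evenly do the two bonds form on each path? The synchronicity at the transition state of the substituted carbon at terminal nitrogen path, 0.96, is larger than that at the transition state of the substituted carbon at substituted nitrogen path, 0.86. At the transition state of the substituted carbon at terminal nitrogen path, N2-C3 and N1-C8 are about equally far along.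

The functional used for the geometries gives its own pair of barriers: the barrier in electronic energy above the separated molecules at B3LYP-D3(BJ)/def2-SVP in the gas phase on the substituted carbon at substituted nitrogen path, 10.1 kcal/mol, is lower than that on the substituted carbon at terminal nitrogen path, 13.6 kcal/mol.

On the product side, the reaction energy in electronic energy between the separate, relaxed molecules of the two sides at ωB97M-V/def2-TZVP//B3LYP-D3(BJ)/def2-SVP in the gas phase on the substituted carbon at substituted nitrogen path, -72.5 kcal/mol, is higher than that on the substituted carbon at terminal nitrogen path, -74.2 kcal/mol.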